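`CN(C)[C:9](=[CH2:4])[CH2:7][N+:1](C)(C)[O-:6]`

Bonds to make and break: C4-O6 has to form and C7-N1 has to break, in this reaction as drawn: `CN(C)[C:9](=[CH2:4])[CH2:7][N+:1](C)(C)[O-:6]>>CN(C)[C:9]([CH2:4][O:6][N:1](C)C)=[CH2:7]`. As drawn, from left to right, this step is a [2,3]-Meisenheimer rearrangement of an allylic amine oxide. The reactant is an overall neutral molecule with two formal charges, positive on N1 and negative on O6. N1 carries two methyl groups, O6 and C7. C7 is a methylene that links N1 to C9. C9 bears a dimethylamino group and is double-bonded to C4, a terminal methylene. Watch the ends here: O6 sits on N1 and has to end up on C4, the terminal carbon of the double bond, while C7 is the carbon that N1 leaves. The double bond shifts along the chain: C9-C7 rises to a double bond and C4-C9 drops to a single bond. New in the product: C4 is a methylene bearing O6, C7 is a terminal methylene, and neither N1 nor O6 carries a formal charge. On geometries from B3LYP-D3(BJ)/def2-SVP throughout: electronic energies in the gas phase, with barriers from the reactant at its lowest located minimum. At M06-2X/def2-TZVP this step's barrier is 28.3 kcal/mol, at ωB97M-V/def2-TZVP 26.5 kcal/mol: a move by -1.8 kcal/mol. In its class the 91 steps computed alike have a median move of -1.5 kcal/mol; eight of ten are found in the span from -1.9 kcal/mol to +0.1 kcal/mol: this step lies inside that span. The class's median move, -1.5 kcal/mol, is smaller than the allowance, so it is the allowance that counts; on a next step computed alike the M06-2X/def2-TZVP barrier and the class's median together estimate the barrier that ωB97M-V/def2-TZVP would give, allowance 1.6 kcal/mol: the sum lay that near in eight of ten or more of the steps counted. The bare distance between this step's two barriers is 1.8 kcal/mol; counting the median in, the sum is 26.8 kcal/mol, the distance 0.3 kcal/mol: within the allowance. The 91 steps counted include this step.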